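What can be read off the drawing before anything is computed? In `COc1ccc([CH:8]=[N+:6]=[N-:3])cc1.FC(F)(F)C[C:1]#[CH:7]>>COc1ccc([C@@H:8]2[N:6]=[N:3][CH:7]=[C:1]2CC(F)(F)F)cc1`, C8 carries a para-methoxyphenyl group and one hydrogen, and it stands at one end of the chain C8, N6, N3. At the other end of that chain is the terminal nitrogen N3. C1 is the inner carbon of the triple bond and carries a methylene group, which in turn bears the trifluoromethyl group. C7 is the terminal carbon of the triple bond and carries one hydrogen.

The step drawn here, read from left to right, is a 1,3-dipolar cycloaddition of a diazo compound to an alkyne.

Which bonds must change? C8-C1 and N3-C7 form, C8-N6 drops to a single bond, and the triple bond C1-C7 becomes a double bond inside the new ring.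

How high should the climb be? The forecaster reasoned that the trifluoromethyl group would pull electron density out of the alkyne. It reasoned that the methoxyphenyl group would raise the filled orbital of the diazo compound and narrow the gap to the empty orbital of the alkyne. Both effects should lower the barrier. The forecaster thought that the trifluoroethyl group beside the aryl-bearing carbon would work against that. The forecaster judged that the stabilisation of an aryl diazo compound would work against it too.

And where should the product lie? The forecaster reasoned that trading two pi bonds for two sigma bonds should make the step exothermic. The forecaster expected the loss of benzylic conjugation at the newly saturated C8 to take back some of that gain.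

A number needs a convention first: unless something else is named, an energy here is an electronic energy at ωB97M-V/def2-TZVP on geometries from B3LYP-D3(BJ)/def2-SVP in the gas phase and a barrier is counted from the separated molecules.

What, then, is the height of the saddle point? The calculation finds a 13.9 kcal/mol barrier at ωB97M-V/def2-TZVP//B3LYP-D3(BJ)/def2-SVP in the gas phase, in electronic energy, above the separated molecules. The blind forecast of 14.0 kcal/mol for the barrier in electronic energy above the separated molecules at ωB97M-V/def2-TZVP//B3LYP-D3(BJ)/def2-SVP in the gas phase was 0.1 kcal/mol too high, which counts as a hit.

Is that bare figure the whole answer? Zero-point energy is the vibrational energy that a molecule keeps even in its lowest vibrational state. Counting that term brings a 15.0 kcal/mol barrier at ωB97M-V/def2-TZVP//B3LYP-D3(BJ)/def2-SVP in the gas phase, in electronic energy with zero-point energy, above the separated molecules.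

What does enthalpy say? Its value is a 14.5 kcal/mol barrier at ωB97M-V/def2-TZVP//B3LYP-D3(BJ)/def2-SVP in the gas phase, in enthalpy, above the separated molecules.

And free energy? The harmonic treatment yields a 27.9 kcal/mol barrier at ωB97M-V/def2-TZVP//B3LYP-D3(BJ)/def2-SVP in the gas phase, in free energy (harmonic, 1 atm), above the separated molecules.

Does the handling of the low modes matter? Treating them apart brings a 29.2 kcal/mol barrier at ωB97M-V/def2-TZVP//B3LYP-D3(BJ)/def2-SVP in the gas phase, in free energy (low modes after Grimme, 1 atm), above the separated molecules.

One question remains, the standard state. The harmonic treatment then has a 26.0 kcal/mol barrier at ωB97M-V/def2-TZVP//B3LYP-D3(BJ)/def2-SVP in the gas phase, in free energy (harmonic, 1 M), above the separated molecules. With the low modes treated apart, the figure is a 27.3 kcal/mol barrier at ωB97M-V/def2-TZVP//B3LYP-D3(BJ)/def2-SVP in the gas phase, in free energy (low modes after Grimme, 1 M), above the separated molecules.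

Where does the step lead? The path has a -48.4 kcal/mol reaction energy at ωB97M-V/def2-TZVP//B3LYP-D3(BJ)/def2-SVP in the gas phase, in electronic energy, between the minima at the two ends of the path. The geometry method reports a -43.9 kcal/mol reaction energy at B3LYP-D3(BJ)/def2-SVP in the gas phase, in electronic energy, between the minima at the two ends of the path. The reaction shows a -55.6 kcal/mol reaction energy at ωB97M-V/def2-TZVP//B3LYP-D3(BJ)/def2-SVP in the gas phase, in electronic energy, between the separate, relaxed molecules of the two sides. The blind forecast of -45.0 kcal/mol for the reaction energy in electronic energy between the separate, relaxed molecules of the two sides at ωB97M-V/def2-TZVP//B3LYP-D3(BJ)/def2-SVP in the gas phase was 10.6 kcal/mol too high.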